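`[CH:3]#[N+:2][CH2-:4].COC(=O)O[CH:5]=[CH2:6]>>COC(=O)O[C@H:5]1[CH2:4][N:2]=[CH:3][CH2:6]1`

`CC[C:3]#[N+:2][CH2-:4].COC(=O)O[CH:5]=[CH2:6]>>CC[C:3]1=[N:2][CH2:4][C@@H:5](OC(=O)OC)[CH2:6]1`

The pair shown is made of two reactions of a single class: each time, from left to right as drawn, a 1,3-dipolar cycloaddition of a nitrile ylide to an alkene.

One group is changed between the two structures: C3 carries a hydrogen atom in the hydrogen member and an ethyl group in the ethyl member. On the left-hand side of each reaction stand two molecules. One is the nitrile ylide, a chain of C3, N2 and C4, drawn with a triple bond from C3 to N2, a positive formal charge on N2 and a negative one on C4, a methylene end. The other is the alkene, with its double bond between C5 and C6 and a methyl carbonate group attached to C5 through oxygen. On the right-hand side stands one molecule with a five-membered ring that contains one nitrogen atom. For both members, the new bonds are C3-C6 and C4-C5, and they close that ring. C6-C5 drops to a single bond. The triple bond of the ylide is gone, a carbon-nitrogen double bond stands in the ring in its place, and the formal charges are gone as well. The changed group sits directly on an atom whose bonds change, on both sides: on the left-hand side C3 is the triple-bonded end of the ylide, and on the right-hand side it is the ring carbon double-bonded to nitrogen and joined to C6.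

Reactants and products keep their gas-phase structures, and the solvent model is applied to these in a single-point calculation; the level B3LYP-D3(BJ)/def2-SVP and electronic energy are common to the four reaction energies; lower means further towards the negative; at 1.0 kcal/mol or less apart, two reaction energies are too close to call; either member's reaction energy is a difference between the separate, relaxed molecules of the two sides: right-hand side less left-hand side.

The reaction energies in the gas phase are -71.3 kcal/mol (the hydrogen member) and -73.3 kcal/mol (the ethyl member); the ethyl member's reaction energy is the lower of the two, by 2.0 kcal/mol.

Taken in a conductor-like polarizable continuum model of toluene, the reaction energy is -71.4 kcal/mol in the hydrogen member's case and -73.5 kcal/mol in the ethyl member's: a difference of 2.1 kcal/mol, and the ethyl member lies lower.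

The difference, the ethyl member's reaction energy less the hydrogen member's, is itself a reaction energy: that of a formal exchange, the ethyl member's reaction run forwards and the hydrogen member's run backwards.

The step from the gas phase to the conductor-like model of toluene changes the reaction energy of the hydrogen member by -0.1 kcal/mol and that of the ethyl member by -0.2 kcal/mol; the difference reads -2.0 kcal/mol in the gas phase and -2.1 kcal/mol in the conductor-like model of toluene and so changes by 0.1 kcal/mol.

For 328 counted pairs from 315 reactions of the class, a pair's difference changes by a median of 0.2 kcal/mol, against 0.3 kcal/mol for a reaction energy alone, both as sizes; in eight pairs out of ten the change is 0.3 kcal/mol or less; a lower member is named in the gas phase in 225 pairs; in the conductor-like model of toluene that member stays lower in 220, gives way in none, and the call is too close in 5; this pair is one of the pairs counted for the class.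

On a further pair from this class, the difference in the gas phase is kept as the estimate in the conductor-like model of toluene, with 0.3 kcal/mol either way covering eight cases out of ten; of the 225 ranked pairs the ranking survives in 220; for a single reaction energy the median shift is 0.3 kcal/mol: above a difference's 0.2 kcal/mol, yet under twice that; the accuracy of the continuum model is not what these counts test.

Held against that rule, this pair's difference changes by 0.1 kcal/mol, within the rule's 0.3 kcal/mol; and the ethyl member keeps the lower reaction energy from the gas phase to the conductor-like model of toluene.

How often such an estimate holds was counted on some computed cases of the class; for further cases it may hold less often.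

B3LYP-D3(BJ)/def2-SVP puts the gas-phase reaction energies too high: on the same geometries ωB97M-V/def2-TZVP gives -78.2 kcal/mol for the hydrogen member and -80.5 kcal/mol for the ethyl member.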